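`[CH:6]#[CH:8].C[B:5](C)[Cl:3]`

Notes to self. Boron B5 carries two methyl groups and the chlorine Cl3; the alkyne carbons C6 and C8 carry one hydrogen each and no other group. The step as drawn: `[CH:6]#[CH:8].C[B:5](C)[Cl:3]>>C[B:5](C)/[CH:6]=[CH:8]\[Cl:3]`. As drawn, from left to right, this step is a haloboration of an alkyne, boron and the halogen adding to one side over four centres. The alkyne is ethyne; the other molecule is chlorodimethylborane, its boron bonded to three atoms. At C6, the C6-B5 bond forms. At C8, the C8-Cl3 bond forms. B5-Cl3 breaks, so Cl3 passes from B5 to C8. C6-C8 is a triple bond in ethyne and a double bond in the product. That product is a chlorovinyl dimethylborane, with B5 and Cl3 cis across the double bond. One level serves throughout, B3LYP-D3(BJ)/def2-SVP, and the energies are electronic; as its zero a barrier has the separated molecules; a solvent model enters by single points alone, on the geometries optimised in the gas phase. The barrier of this step is 16.7 kcal/mol in the gas phase, 16.4 kcal/mol in a conductor-like polarizable continuum model of toluene; the shift with the change of medium is -0.3 kcal/mol. Looking at all 87 counted steps of this class, the barrier shifts by a median of -1.9 kcal/mol, in eight of ten steps by -3.0 kcal/mol to -0.9 kcal/mol; this step is one of the counted; it lies above that span. For a further step that belongs to this class, take 1.9 kcal/mol off its barrier in the gas phase to estimate the one in the conductor-like model of toluene; that estimate has a margin of 1.1 kcal/mol (so far does the span reach from its median); the margin is as wide as the shift scatters in the class and says nothing of a model's accuracy; with 1.1 kcal/mol of margin on 1.9 kcal/mol, eight cases of ten share the sign of the shift, while its size runs from -3.0 kcal/mol to -0.9 kcal/mol: which way is settled, how far is not. Carried out on this step, the rule gives 16.7 kcal/mol less 1.9 kcal/mol, that is 14.8 kcal/mol, and the calculation in the conductor-like model of toluene has 16.4 kcal/mol, a distance of 1.6 kcal/mol, outside the margin; without the 1.9 kcal/mol of the rule the gap is 0.3 kcal/mol, the smaller of the two: here the 1.9 kcal/mol takes the estimate further off.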